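`C=[CH:9][CH2:1][C@H:4](N)[N:7](C)C`

The bond N7-C9 must form, and the bonds C1-C9 and C4-N7 must break, in `C=[CH:9][CH2:1][C@H:4](N)[N:7](C)C>>N[CH:4]=[CH2:1].C=[CH:9][N:7](C)C`. The bonds that change in this step: a carbon-nitrogen bond forms, a carbon-carbon bond breaks, a carbon-nitrogen bond breaks and a carbon-carbon single bond becomes a double bond; the members of its class, steps that start from one molecule, drawn from two public data sets and recomputed here, share this pattern. The sorting looks at the changing bonds and at which of them share an atom, at nothing beyond in the molecule; the members hold up to 10 non-hydrogen atoms.

The reactant is one open-chain molecule of eight non-hydrogen atoms. Its centre is C4, a stereocentre that carries one hydrogen, a primary amino group, the dimethylamino nitrogen N7 and the methylene carbon C1. C1 links C4 to C9, the inner carbon of a terminal vinyl group. N7 bears two methyl groups and has no bond to C9 in the reactant. The new bond N7-C9 joins this nitrogen to the vinyl carbon. C4-N7 breaks, which takes the dimethylamino group off the stereocentre, and C1-C9 breaks, which cuts the carbon chain between the methylene carbon and the vinyl group. C4-C1 rises to a double bond. At the saddle point N7, C9, C1 and C4 stand in a ring of four atoms. The products are two separate molecules, each with an amine nitrogen on a carbon-carbon double bond: C4 now bears the primary amino group and a hydrogen on its double bond to C1, and C9 bears N7 on its double bond to the methylene end.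

Gas phase, electronic energies, barriers from the minimum at the reactant end of the path; the geometries come from B3LYP-D3(BJ)/def2-SVP. From B3LYP-D3(BJ)/def2-SVP to ωB97M-V/def2-TZVP this step's barrier goes from 69.6 kcal/mol to 74.3 kcal/mol: by +4.7 kcal/mol. Its class, 419 steps computed alike, has a median of +3.8 kcal/mol for that change, with eight of ten from +0.7 kcal/mol to +7.7 kcal/mol: this step lies inside that span. The class's median move, +3.8 kcal/mol, is smaller than the allowance, so it is the allowance that counts; what carries over to a next step computed alike is the barrier at B3LYP-D3(BJ)/def2-SVP plus the class's median, with an allowance of 3.9 kcal/mol, as an estimate of the barrier at ωB97M-V/def2-TZVP: it held in eight of ten or more of these steps. If nothing is added, this step's barrier at B3LYP-D3(BJ)/def2-SVP is 4.7 kcal/mol off the one at ωB97M-V/def2-TZVP; the sum with the median, 73.4 kcal/mol, is 0.9 kcal/mol off, within the allowance. This step belongs to the 419 steps counted.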